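Let us put on the board what the forecaster could see, and what it could see nothing of. It had the two drawn structures, `[H]/N=[C:4](/[N:1]=[CH:3]/C)[O:5]C` and `C[O:5][CH:3](C)[N:1]=[C:4]=N`, the list of bonds that change, the level and the medium. No energy and no geometry of the saddle point lay in front of it.

We read the drawings ourselves. In the reactant the methoxy oxygen O5 sits on C4, and C4 is tied through N1 to C3, which carries a methyl group. In the product O5 sits on C3. So C3-O5 forms and C4-O5 breaks. The four reacting atoms, C4, N1, C3 and O5, make a ring of four at the transition state. In the drawings C3-N1 drops to a single bond, and C4-N1 rises to a double bond.

Now the forecaster's reasoning. The forecaster pictured one shift of the methoxy group over that ring of four. It reasoned that a lone pair on the oxygen could reach toward the new carbon while the old bond stretches. The forecaster argued that the cost would come from the four-membered geometry and from giving up a carbon-oxygen bond that it thought to be held firmly by conjugation with two nitrogens. The forecaster judged that the two sides should lie close in energy, and it concluded that the transition state would be central. It expected the forming bond to be the longer of the two partial bonds. The forecaster held that the imine carbon would accept the oxygen only as its own double bond gives way. The forecaster reasoned that alkoxy shifts over four atoms would carry high barriers, and it guessed the barrier of this one on that ground.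

We turn to the saddle point. Its geometry shows lengths of 1.89 Å for C3-O5 and 1.72 Å for C4-O5 at the transition state. One remark on conventions: the bond orders are of Wiberg's kind, in the IAO basis and the charges are IAO charges, at B3LYP-D3(BJ)/def2-SVP on the data set's geometries. On how far each bond has come: C3-O5 has made 47% of its change in bond order at the transition state, and C4-O5 has made 46% of its change in bond order. The calculation also gives a synchronicity of 0.99 at the transition state. For the two ring bonds to nitrogen we find a bond order of 1.31 for C3-N1 at the transition state and a bond order of 1.41 for C4-N1.

Now we need energies, and here barriers are counted from the reactant as the data set optimised it on its own; unless something else is named they are given in electronic energy, in the gas phase, at B3LYP-D3/TZVP. The energies are the RGD1 data set's own, at B3LYP-D3/TZVP; the set assigned the saddle point to this reaction with a trained classifier and reports no path followed from it at a DFT level; bond orders and charges are ours, at B3LYP-D3(BJ)/def2-SVP on the data set's geometries. For the climb the calculation gives a barrier of 52.8 kcal/mol in electronic energy at B3LYP-D3/TZVP in the gas phase (above the reactant as the data set optimised it on its own). Between the two sides it gives a reaction energy of 5.5 kcal/mol in electronic energy at B3LYP-D3/TZVP in the gas phase (between the molecules of the two sides, each as the data set optimised it on its own). For the way back that leaves a 47.3 kcal/mol reverse barrier in electronic energy at B3LYP-D3/TZVP in the gas phase (above the product as the data set optimised it on its own).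

We take the guesses one by one. On the look of the transition state: the blind forecast that the transition state would be central holds: the saddle point is central. On the forming bond: the blind forecast of 1.98 Å for C3-O5 at the transition state came out 0.09 Å too long, which counts as a hit. On the breaking bond: the forecast of 1.88 Å for C4-O5 came out 0.16 Å too long. On the height of the climb: the blind forecast of 37.0 kcal/mol for the barrier in electronic energy at B3LYP-D3/TZVP in the gas phase (above the reactant as the data set optimised it on its own) came out 15.8 kcal/mol too low.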